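Question: for the ring closure `COC(=O)[C:2](C#N)=[N+:7]=[N-:6].CO[C:1]#[C:5]C>>COC(=O)[C@:2]1(C#N)[N:7]=[N:6][C:1](OC)=[C:5]1C`, what would one forecast from the structures alone for the barrier, for the lengths of the two forming bonds and for the position of the transition state, and what does the calculation give for each?

The forecaster thought of a cycloaddition in which a diazo compound adds across an alkyne. The naming comes before the reasoning: partner A is `COC(=O)[C:2](C#N)=[N+:7]=[N-:6]`, which bears C2, N6 and N7, and partner B is `C[C:5]#[C:1]OC`, which bears C1 and C5. As drawn, C2 carries an ester group and a cyano group as well as the diazo unit N7-N6. As drawn, C1 carries a methoxy group and C5 a methyl group. The bonds C2-C5 and N6-C1 form, and with N7 the reacting atoms make up a ring of five atoms.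

The forecaster reasoned that the ester group and the cyano group should make C2 an electrophilic centre, which is probably mistaken, as the electrophilic site of such a diazo compound is usually the terminal nitrogen, N6. It reasoned that the methoxy oxygen on C1 would push electron density toward C5 and make that carbon the nucleophilic end of the alkyne. The forecaster concluded that C5 would reach for C2 while N6 would still stand well away from C1. The carbon-carbon contact was therefore expected to be the closer one at the saddle point, and the nitrogen-carbon contact was expected to stay long. The forecaster argued that such a pairing of a nucleophilic alkyne with an electrophilic dipole should keep the climb from the complex small. It reasoned further that the ring closure should release a great deal of energy, so that the saddle point should come early and should still look like the two separate partners.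

Now the calculation, beginning with the geometry of the saddle point. The carbon-carbon contact comes out as C2-C5 measuring 2.36 Å at the transition state. The forecast of 2.20 Å for C2-C5 is 0.16 Å shorter than the calculated value. The optimised structure then shows N6-C1 measuring 2.17 Å. For this nitrogen-carbon distance, the forecast of 2.80 Å for N6-C1 is 0.63 Å longer than the calculated value. For reference, the closed ring has C2-C5 measuring 1.50 Å at the product end of the path and N6-C1 measuring 1.42 Å.

How far have the bonds come at this point? A convention is needed for that: charges are IAO charges and bond orders are Wiberg bond orders in the IAO basis, at B3LYP-D3(BJ)/def2-SVP. In these terms C2-C5 has made 25% of its change in bond order at the transition state, and N6-C1 has made 28% of its change in bond order. The bonds of the two partners that change their computed order stand as C2-N7 with a bond order of 1.18, C5-C1 with a bond order of 2.34 and N7-N6, though drawn double in both reactant and product, with a bond order of 2.28. The index of how evenly the changes run is a synchronicity of 0.94 at the transition state. As for charge passing between the molecules, partner A has taken up 0.07 e of charge at the transition state. Regarding where the saddle point lies on the path, the blind forecast that the transition state would be early holds: the saddle point is early.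

What remains is the energy. The convention is this: barriers are counted from the complex of the two partners; unless something else is named they are given in electronic energy, in the gas phase, at ωB97M-V/def2-TZVP//B3LYP-D3(BJ)/def2-SVP. The ring closure comes with a reaction energy in electronic energy between the minima at the two ends of the path at ωB97M-V/def2-TZVP//B3LYP-D3(BJ)/def2-SVP in the gas phase that comes to -47.2 kcal/mol. A continuum of acetonitrile was also tried: going from the gas phase to the SMD (solvation model based on density) continuum model of acetonitrile at B3LYP-D3(BJ)/def2-SVP, in electronic energy, raises the barrier, counted from the complex of the two partners, by 1.4 kcal/mol. Two other functionals were applied to the same geometries. One of them yields a barrier in electronic energy above the complex of the two partners at M06-2X/6-311+G(d,p)//B3LYP-D3(BJ)/def2-SVP in the gas phase that comes to 30.2 kcal/mol. The other yields a barrier in electronic energy above the complex of the two partners at ωB97X-D/def2-TZVP//B3LYP-D3(BJ)/def2-SVP in the gas phase that comes to 31.2 kcal/mol. The climb that the question asks about is a barrier in electronic energy above the complex of the two partners at ωB97M-V/def2-TZVP//B3LYP-D3(BJ)/def2-SVP in the gas phase that comes to 29.2 kcal/mol. The blind forecast of 13.0 kcal/mol for the barrier in electronic energy above the complex of the two partners at ωB97M-V/def2-TZVP//B3LYP-D3(BJ)/def2-SVP in the gas phase lies 16.2 kcal/mol under the calculated value.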